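`CC[C:9](=O)[N:6](C)/[CH:2]=[N:1]/c1ccc(C#N)cc1`

A: The forecaster thought of a closed ring of C9, N6, C2 and N1 as soon as it saw `CC[C:9](=O)[N:6](C)/[CH:2]=[N:1]/c1ccc(C#N)cc1>>CC[C:9](=O)[N:1](c1ccc(C#N)cc1)/[CH:2]=[N:6]/C`.

B: Before we get to the ring, what does the drawing itself say?

A: As drawn, from left to right, this step is a 1,3-shift of an acyl group between the two nitrogens of an amidine.

B: Which groups stand where?

A: C9 is the carbonyl carbon of a propanoyl group, and on the left it is bonded to N6, which also bears a methyl group. C2 carries one hydrogen and joins N6 to N1, and N1 bears a benzene ring with a cyano group in the para position. On the right the propanoyl group stands on N1, and the methyl group stays on N6.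

B: Which bonds have to change?

A: C9-N1 forms and C9-N6 breaks. N6-C2 rises to a double bond, and C2-N1 drops to a single bond.

B: How did the forecaster get from there to a barrier?

A: The forecaster reasoned that the ring would put a cost in angle on C2. It expected C9 to turn pseudo-tetrahedral with both nitrogens partly bonded to it.

B: And the incoming nitrogen?

A: The forecaster judged N1 a poor nucleophile, since the cyanophenyl ring should pull its lone pair away. It concluded that this weakness would do nothing to lower the barrier.

B: What did that mean for the geometry?

A: The forecaster expected the two partial bonds at C9 to be nearly symmetric. It thought the forming bond should be slightly shorter, to make up for the weak nucleophile. The transition state itself should be central.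

B: On to the calculation, then. How high is the climb?

A: For the energies, unless something else is named, barriers are counted from the minimum at the reactant end of the path and given in enthalpy, in the gas phase, at ωB97M-V/def2-TZVP//B3LYP-D3(BJ)/def2-SVP. The calculation gives a 35.2 kcal/mol barrier above the minimum at the reactant end of the path, in enthalpy at ωB97M-V/def2-TZVP//B3LYP-D3(BJ)/def2-SVP in the gas phase. The blind forecast of 30.0 kcal/mol for the barrier in enthalpy above the minimum at the reactant end of the path at ωB97M-V/def2-TZVP//B3LYP-D3(BJ)/def2-SVP in the gas phase turned out 5.2 kcal/mol too low.

B: And the product against the reactant?

A: The step carries a 6.8 kcal/mol reaction energy between the minima at the two ends of the path, in enthalpy at ωB97M-V/def2-TZVP//B3LYP-D3(BJ)/def2-SVP in the gas phase.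

B: What moves at the saddle point?

A: The transition state has a single imaginary frequency of 307i cm-1. C9-N6 makes up 62% of the stretching of the two forming and breaking bonds in the imaginary mode, and C9-N1 makes up 38% of the stretching of the two forming and breaking bonds in the imaginary mode.

B: Now the lengths, starting from the bond that breaks.

A: The reactant holds C9-N6 at 1.42 Å at the reactant end of the path. The optimised transition state has C9-N6 at 1.80 Å at the transition state. The forecast of 1.92 Å for C9-N6 turned out 0.12 Å too long, which counts as a hit.

B: And the bond that forms?

A: The product holds C9-N1 at 1.43 Å at the product end of the path. The computed transition state has C9-N1 at 1.79 Å at the transition state. The forecast of 1.88 Å for C9-N1 turned out 0.09 Å too long, which counts as a hit. Side by side, C9-N1 at the transition state, 1.79 Å, and C9-N6, 1.80 Å, are about the same.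

B: What about the bonding at that point?

A: For this question, by bond order is meant the Wiberg bond order in the IAO basis, by charge the IAO charge, at B3LYP-D3(BJ)/def2-SVP. The transition state has C9-N1 with a bond order of 0.52 at the transition state and C9-N6 with a bond order of 0.51. The amidine frame shows N6-C2 with a bond order of 1.54 and C2-N1 with a bond order of 1.35.

B: And the charges on the reacting atoms?

A: The reacting atoms carry C9 with a charge of 0.43 e at the reactant end of the path, N6 with a charge of -0.15 e and N1 with a charge of -0.32 e. The same atoms then carry C9 with a charge of 0.45 e at the transition state, N6 with a charge of -0.22 e and N1 with a charge of -0.23 e.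

B: Last question: how far along the path does the saddle point stand?

A: C9-N1 has covered 49% of the way to its product bond order, and C9-N6 has covered 53% of the way to its product bond order. Over both, the two forming and breaking bonds have made 51% of their change in bond order on average. As to the look of the transition state, the blind forecast that the transition state would be central holds: the transition state is central.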